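Which bonds change in the step `CC(C)[C:11]1=[C:1](C)[CH2:7][CH:5]=[CH:3][CH2:6]1>>CC(C)[c:11]1[c:1](C)[cH:7][cH:5][cH:3][cH:6]1.[H][H]`, and what barrier does it have?

The isopropyl group sits on C11 and the methyl group on C1, the two ends of a ring double bond. Next to these carbons stand the two methylene carbons of the ring: C6 is bonded to C11, and C7 is bonded to C1. Each methylene carbon carries two hydrogens, and one of each pair is named here after its carbon: H6 on C6, H7 on C7. The second ring double bond lies between C5 and C3, each of which bears one hydrogen; C5 is bonded to C7, and C3 to C6. The ring of `C[C:1]1=[C:11](C(C)C)[CH2:6][CH:3]=[CH:5][CH2:7]1` has six carbons, in the sequence C11, C1, C7, C5, C3, C6. As drawn, from left to right, this step is a loss of dihydrogen from a cyclohexa-1,4-diene to an arene.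

Two bonds break, H6-C6 and C7-H7, and one bond forms, H6-H7, which joins the two named hydrogens into dihydrogen, the other product. The four ring bonds drawn single in the reactant, C6-C11, C6-C3, C1-C7 and C7-C5, gain double-bond character. The two ring bonds drawn double in the reactant, C11-C1 and C5-C3, become bonds of the arene ring. The isopropyl group, the methyl group and the hydrogens on C5 and C3 stay on their carbons throughout the step. What is new in the arene `C[c:1]1[cH:7][cH:5][cH:3][cH:6][c:11]1C(C)C` is the benzene ring, in which C6 and C7 each bear a single hydrogen.

Both barriers are electronic energies in the gas phase, counted from the reactant at its lowest located minimum, on geometries from B3LYP-D3(BJ)/def2-SVP. The barrier of this step: 49.6 kcal/mol at M06-2X/def2-TZVP; 48.6 kcal/mol at ωB97M-V/def2-TZVP; the move, -1.0 kcal/mol. The class's own record, 83 steps computed alike: a median move of -0.7 kcal/mol, eight of ten from -0.9 kcal/mol to -0.4 kcal/mol: this step lies under the lower end of that span. In eight of ten or more of these steps the class's median, added to the barrier at M06-2X/def2-TZVP, gave the barrier at ωB97M-V/def2-TZVP to within 0.3 kcal/mol: on a next step of the class computed alike allow for that much. On this step itself 49.6 kcal/mol with the median added gives 48.9 kcal/mol, 0.3 kcal/mol from the 48.6 kcal/mol at ωB97M-V/def2-TZVP: within that allowance; that allowance is the span's longer side: a step can lie beyond the nearer end of the span and within the allowance; without the median added the miss is 1.0 kcal/mol; this step is itself among the 83 steps counted.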